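`C/[C:7](=[N:6]\C1CC1)[N-:1][N+:2]#[C:4]c1cc(F)cc(F)c1`

One group is swapped and nothing else: the carbon C4 carries a 3,5-difluorophenyl group in one member and a cyclopropyl group in the other. The 3,5-difluorophenyl member is drawn as `C/[C:7](=[N:6]\C1CC1)[N-:1][N+:2]#[C:4]c1cc(F)cc(F)c1>>C[c:7]1[n:6](C2CC2)[c:4](-c2cc(F)cc(F)c2)[n:2][n:1]1`, and the cyclopropyl member starts from `C/[C:7](=[N:6]\C1CC1)[N-:1][N+:2]#[C:4]C1CC1`. The rest of the two open chains is identical: a methyl group on C7, a cyclopropyl group on N6, and the atoms N1 and N2 linking C7 to C4.

Now read the drawing from the open chain to the product. The nitrogen N6 has to bond to C4, and C4-N6 forms. The product holds a five-membered ring with three nitrogens in it. Around the new bond the drawn bonds shift as well: N1-C7 rises to a double bond, C7-N6 drops to a single bond, and C4-N2 drops to a double bond. The changed group stands directly on C4, an atom that gains a bond.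

What does the swap do to the height of the barrier? How far has the new bond come at the transition state of each member? Where does each step end?

What follows is electronic energy at ωB97M-V/def2-TZVP on geometries from B3LYP-D3(BJ)/def2-SVP in the gas phase, with each barrier counted from the reactant at its lowest located minimum, wherever nothing else is named. On the barrier, from the cyclopropyl member to the 3,5-difluorophenyl member the barrier in electronic energy above the reactant at its lowest located minimum at ωB97M-V/def2-TZVP//B3LYP-D3(BJ)/def2-SVP in the gas phase goes up by 1.4 kcal/mol, from 2.8 kcal/mol to 4.2 kcal/mol.

Next come the two transition states. The bond to ask about is C4-N6, the one new bond, on the atom that carries the changed group. Bond orders are Wiberg bond orders in the IAO basis, at B3LYP-D3(BJ)/def2-SVP. How far along is C4-N6 at each saddle point? The share of its change in bond order that C4-N6 has made at the transition state of the cyclopropyl member, 11%, and that at the transition state of the 3,5-difluorophenyl member, 14%, are about the same. Along the path, the transition state is early in both members.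

The step ends at the closed ring, and the energy of that end is the next thing to compare. The reaction energy in electronic energy between the reactant and the product, each at its lowest located minimum at ωB97M-V/def2-TZVP//B3LYP-D3(BJ)/def2-SVP in the gas phase for the cyclopropyl member, -63.2 kcal/mol, and that for the 3,5-difluorophenyl member, -63.6 kcal/mol, are about the same.

Back at the barriers, the barrier in electronic energy above the reactant at its lowest located minimum at B3LYP-D3(BJ)/def2-SVP in the gas phase for the cyclopropyl member, 4.5 kcal/mol, and that for the 3,5-difluorophenyl member, 4.9 kcal/mol, are about the same.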